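The bonds to be made and broken carry their atom labels in the reaction as drawn: `CC(C)(C(F)(F)F)[C:5]#[CH:2].C[S:6][OH:9]>>CC(C)(C(F)(F)F)[C:5](=[CH2:2])[S@@:6](C)=[O:9]`. As drawn, from left to right, this step is a syn addition of a sulfenic acid to an alkyne over five centres, giving the vinyl sulfoxide. Two bonds are new on the product side, C2-H9 and C5-S6, and one is gone, O9-H9. The left side holds two molecules. The alkyne `[CH:2]#[C:5]C(C)(C)C(F)(F)F` is a terminal one: C2 is its end carbon and bears one hydrogen, while C5 is its inner carbon. On C5 stands a quaternary carbon that carries two methyl groups and a trifluoromethyl group. The sulfenic acid `C[S:6][OH:9]` has a methyl group on S6, and S6 is joined to the hydroxyl oxygen O9, whose hydrogen is H9. The right side holds one molecule, the vinyl sulfoxide `[CH2:2]=[C:5]([S@@:6](C)=[O:9])C(C)(C)C(F)(F)F`. Its sulfur stands on the inner alkene carbon C5, the carbon that bears the quaternary group. C2 has become a methylene end, with the former H9 beside its original hydrogen. C2-C5 is drawn triple in the alkyne and double in the product. The sulfur-oxygen bond is drawn single in the acid and double in the sulfoxide, and S6 is a stereocentre of the configuration drawn. Energies, geometries and harmonic frequencies alike come from B3LYP-D3(BJ)/def2-SVP, gas phase; in this class two molecules become one; both reaction energies are differences between the separate, relaxed molecules of the two sides, product side less reactant side. This step has an electronic reaction energy of -25.4 kcal/mol; with zero-point energy it stands at -22.3 kcal/mol: a correction of +3.1 kcal/mol. Joining two molecules into one turns part of their free motion into vibrations; each vibration holds zero-point energy even at absolute zero, and the product side carries more of that energy. Leaving the class aside and counting all 22,029 computed steps in which two molecules become one, none larger than 28 non-hydrogen atoms, the median of the corrections is +4.5 kcal/mol and four in five fall between +3.4 kcal/mol and +5.6 kcal/mol; where no class is known, add 4.5 kcal/mol to the electronic reaction energy and keep a margin of 1.1 kcal/mol. That margin comes from the classes counted, most of them cycloadditions, and holds less often outside them. Within the class, over 289 counted steps, the correction has its median at +2.9 kcal/mol; +2.7 kcal/mol to +3.1 kcal/mol holds four of five; this step lies at the upper end of that range. The class's rule gives a further step's reaction energy with zero-point energy as its electronic reaction energy plus 2.9 kcal/mol, give or take 0.2 kcal/mol, that range's farthest reach from its median; a margin here is on the correction alone, not on the reaction energy's own accuracy. Here the rule by the count of molecules yields -20.9 kcal/mol and the calculation -22.3 kcal/mol: a gap of 1.4 kcal/mol, outside that rule's margin of 1.1 kcal/mol. With the class known, -25.4 kcal/mol plus 2.9 kcal/mol comes to -22.5 kcal/mol, which leaves 0.2 kcal/mol to the computed -22.3 kcal/mol, inside the class's margin of 0.2 kcal/mol; the nearer estimate is the class's.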